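`FC(F)(F)/[CH:7]=[CH:8]/[CH:3]=[CH2:6].CO/[CH:5]=[CH:4]/C#N`

Exactly one thing separates these two reactions: the group on C7 of the diene. The trifluoromethyl member starts from `C=C/C=C/C(F)(F)F`, the methyl member from `C=C/C=C/C`, and both meet the partner `CO/C=C/C#N`. With labels on the reacting atoms, the trifluoromethyl reaction is `FC(F)(F)/[CH:7]=[CH:8]/[CH:3]=[CH2:6].CO/[CH:5]=[CH:4]/C#N>>CO[C@H:5]1[CH2:6][CH:3]=[CH:8][C@H:7](C(F)(F)F)[C@@H:4]1C#N`. C6 and C7 are the two ends of the diene. C4 and C5 are the doubly bonded carbons of the partner, C4 bearing the cyano group and C5 the methoxy group. Two bonds form, C6-C5 and C7-C4. The changed group therefore sits directly on a reacting atom, C7, which gains a bond.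

What has to be known before anything is claimed? Does the group on C7 move the barrier, and in which direction? Does C7-C4, the bond at the changed atom, differ between the two transition states? Does C6-C5, at the methylene end, differ too? Does the step end anywhere else?

Any energy needs its terms stated: barriers are counted from the separated molecules; unless something else is named they are given in electronic energy, in the gas phase, at ωB97M-V/def2-TZVP//B3LYP-D3(BJ)/def2-SVP. On the barrier, going from the methyl member to the trifluoromethyl member raises the barrier in electronic energy above the separated molecules at ωB97M-V/def2-TZVP//B3LYP-D3(BJ)/def2-SVP in the gas phase by 1.4 kcal/mol, from 26.2 kcal/mol to 27.6 kcal/mol.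

Now the saddle points themselves. In both members the reacting atoms form a ring of six atoms, and the shape is endo. The bond at the changed atom is the one to measure next: how long is C7-C4 in each member? C7-C4 at the transition state of the methyl member, 2.30 Å, is longer than that bond at the transition state of the trifluoromethyl member, 2.24 Å.

Length is one gauge and bond order a second, and the second needs its terms stated too: the bond orders are of Wiberg's kind, in the IAO basis, at B3LYP-D3(BJ)/def2-SVP. What about C6-C5, at the methylene end, and how far has each new bond come? The two members are about the same in the C6-C5 distance, the share of its change in bond order that C6-C5 has made and the share of its change in bond order that C7-C4 has made, all at the transition state.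

Each member also has to be checked against itself. Take the two new bonds of the trifluoromethyl member by length: C6-C5 at the transition state of the trifluoromethyl member, 2.14 Å, is shorter than C7-C4, 2.24 Å. And by progress? At the transition state of the trifluoromethyl member, C6-C5 and C7-C4 are about equally far along. For the methyl member, the same pair of distances: C7-C4 at the transition state of the methyl member, 2.30 Å, is longer than C6-C5, 2.12 Å.

Where does each step end? The reaction energy in electronic energy between the separate, relaxed molecules of the two sides at ωB97M-V/def2-TZVP//B3LYP-D3(BJ)/def2-SVP in the gas phase for the methyl member, -39.7 kcal/mol, and that for the trifluoromethyl member, -40.0 kcal/mol, are about the same.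

Does the gap between the two barriers hang on the method? The barrier in electronic energy above the separated molecules at B3LYP-D3(BJ)/def2-SVP in the gas phase for the methyl member, 20.4 kcal/mol, and that for the trifluoromethyl member, 20.6 kcal/mol, are about the same.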